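A forecaster working from the drawing alone has the structures, the bonds that change, the level and the medium, and it has no number from the calculation. The step as drawn is `COC(=O)[C@@H]1[C@@H]([N+](=O)[O-])[C@H:9]2[C:7](=O)[O:4][C@@H:3]1[CH:8]=[CH:6]2>>O=[C:7]=[O:4].COC(=O)[C@@H]1[C@@H]([N+](=O)[O-])[CH:9]=[CH:6][CH:8]=[CH:3]1`. As drawn, from left to right, this step is a retro-Diels-Alder loss of carbon dioxide from the bicyclic adduct of a 2-pyrone and an alkene. The reactant contains a six-membered carbocycle made up of C9, C6, C8, C3 and two further ring carbons, one bearing the ester group and one bearing the nitro group. C6 and C8 are joined by the ring's double bond. A lactone bridge spans the ring: C7 carries a carbonyl oxygen and is bonded to both C9 and O4, and O4 is bonded to C3. The nitro-bearing carbon is the ring neighbour of C9, and the ester-bearing carbon is the ring neighbour of C3. Across the arrow, C9-C7 and C3-O4 break, so the bridge leaves as carbon dioxide, in which O4-C7 rises to a double bond. In the ring, C9-C6 and C8-C3 each rise to a double bond, and C6-C8 drops to a single bond.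

The forecaster reasoned that C3-O4 was the more polar of the two breaking bonds. It reasoned that stretching this bond would build a carboxylate-like fragment on the way to carbon dioxide. The forecaster expected C8 to prop up the positive character left on C3. The forecaster judged C9-C7 to be the stiffer bond, and it thought that C9 would be reluctant to carry partial positive charge beside the nitro-bearing carbon. The forecaster concluded that C3-O4 should run ahead and should be the longer of the two bonds at the transition state. The forecaster assumed a large driving force from the conversion of a bridged lactone into a conjugated diene and a very stable small molecule. It reasoned that the transition state should therefore be central, neither clearly early nor clearly late. For the height of the barrier, the forecaster reasoned that bridged lactones of this kind would lose carbon dioxide on moderate heating. The forecaster thought that the ester and nitro groups would do little to help or hurt, and it concluded that the barrier should stay near a generic value for such a loss.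

Now the calculated path. The setting, unless another is named: free energy (low modes after Grimme, 1 M), PBE0-D3(BJ)/def2-TZVP//B3LYP-D3(BJ)/def2-SVP, the gas phase, with a barrier measured from the reactant at its lowest located minimum. Overall, the step comes out with a reaction energy of -16.5 kcal/mol between the separate, relaxed molecules of the two sides, in free energy (low modes after Grimme, 1 M) at PBE0-D3(BJ)/def2-TZVP//B3LYP-D3(BJ)/def2-SVP in the gas phase. The transition state stands at the top of a barrier that comes to 33.0 kcal/mol above the reactant at its lowest located minimum, in free energy (low modes after Grimme, 1 M) at PBE0-D3(BJ)/def2-TZVP//B3LYP-D3(BJ)/def2-SVP in the gas phase. The blind forecast of 27.0 kcal/mol for the barrier in free energy (low modes after Grimme, 1 M) above the reactant at its lowest located minimum at PBE0-D3(BJ)/def2-TZVP//B3LYP-D3(BJ)/def2-SVP in the gas phase turned out 6.0 kcal/mol too low.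

The geometry comes next. The transition state has a single imaginary frequency of 552i cm-1, and of the stretching of the two breaking bonds in the imaginary mode, C9-C7 makes up 66%. For the carbon-carbon bond to the bridge, the path runs from C9-C7 measuring 1.53 Å at the reactant end of the path to C9-C7 measuring 1.80 Å at the transition state. The forecast of 2.05 Å for C9-C7 turned out 0.25 Å too long. The carbon-oxygen bond of the bridge runs from C3-O4 measuring 1.44 Å at the reactant end of the path to C3-O4 measuring 2.14 Å at the transition state. The forecast of 2.15 Å for C3-O4 turned out 0.01 Å too long, which counts as a hit.

How far have the bonds come at this point? For that question, charges are IAO charges and bond orders are Wiberg bond orders in the IAO basis, at B3LYP-D3(BJ)/def2-SVP. The bond order of C9-C7 at the transition state, 0.58, is larger than that of C3-O4, 0.29. C9-C7 stands at 38% of its change in bond order at the transition state, and C3-O4 stands at 68% of its change in bond order. At the transition state, C3-O4 is further along than C9-C7, and along the path C3-O4 changes before C9-C7. Around the ring, the structure has C9-C6 with a bond order of 1.26 at the transition state, C8-C3 with a bond order of 1.42 and C6-C8 with a bond order of 1.46. The departing bridge has O4-C7 with a bond order of 1.50. Along the path the bonds change in one stage, with a synchronicity of 0.72 at the transition state. The two breaking bonds have made 53% of their change in bond order on average at the transition state. The blind forecast that the transition state would be central holds: the transition state is central.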